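Start with what sits on the reacting atoms in `COC(=O)Oc1ccc([C:5]#[N+:3][S-:8])cc1` and `[CH:7]#[CH:2]`, the two molecules that give `COC(=O)Oc1ccc(-[c:5]2[n:3][s:8][cH:2][cH:7]2)cc1`. As drawn, from left to right, this step is a 1,3-dipolar cycloaddition of a nitrile sulfide to an alkyne.

The left-hand molecule is a benzene ring with two groups opposite each other. One is a methyl carbonate group, joined to the ring through oxygen. The other is the chain of three atoms that reacts: C5 is bonded to a ring carbon, N3 is bonded to C5 by a triple bond and carries a formal plus charge, and S8 stands at the end of the chain, bonded to N3 alone, with a formal minus charge. The partner is acetylene: C7 and C2 are joined by a triple bond, and each carries one hydrogen and no other group.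

On the product side, one five-membered ring holds all of these reacting atoms, in the order C5, N3, S8, C2, C7. Two bonds are new: C5-C7 forms at the carbon that bears the benzene ring, and S8-C2 forms at the sulfur end of the chain. No bond breaks outright. C5-N3 and C7-C2, each drawn triple on the left, are ring bonds on the right. The formal charges on N3 and S8 are gone, and the product is drawn as a neutral molecule with no charges on any atom.

Reaction energies are differences between the separate, relaxed molecules of the two sides; the geometries come from B3LYP-D3(BJ)/def2-SVP and stay the same at both levels; the comparison is of electronic energies in the gas phase. This step's reaction energy is -82.5 kcal/mol at B3LYP-D3(BJ)/def2-SVP and -88.7 kcal/mol at ωB97M-V/def2-TZVP: the reaction energy shifts by -6.2 kcal/mol. Among the 396 steps counted for this class, the same change of level shifts the reaction energy by -6.5 kcal/mol in the median, by -8.3 kcal/mol to -4.7 kcal/mol in eight of ten; this step, one of those counted, lies inside that span. For a further step of this class, take 6.5 kcal/mol off its reaction energy at B3LYP-D3(BJ)/def2-SVP to estimate the one at ωB97M-V/def2-TZVP, usually to within 1.8 kcal/mol, as far as that span reaches from the median; it is the shift's spread that the margin measures: how near either level comes to the true value is another matter. Applied to this step, the rule turns -82.5 kcal/mol into -89.0 kcal/mol (less 6.5 kcal/mol); the value computed at ωB97M-V/def2-TZVP is -88.7 kcal/mol; the difference, 0.3 kcal/mol, is inside the margin.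

How often such an estimate holds was counted on some computed cases of the class; for further cases it may hold less often.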